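In `C[S@@:4](=[N:7]C(=O)C#N)[C:8](C)(C)[CH3:6]>>C[S:4][NH:7]C(=O)C#N.C[C:8](C)=[CH2:6]`, one bond has to be made and two have to be broken: H6-N7 forms, while H6-C6 and C8-S4 break. I read the left side like any other drawing. The sulfur S4 carries a methyl group, the tert-butyl group through C8, and the nitrogen N7, and N7 in turn carries an acyl group that ends in a cyano group. C6 is one of the three methyl carbons on C8, and H6 is one of its hydrogens. Once that hydrogen has moved over to N7 and the tert-butyl group has come off sulfur, C6-C8 rises to a double bond. S4 and N7 stay joined, drawn double on the left and single on the right. The right side holds two separate molecules, `CSNC(=O)C#N` and `C=C(C)C`.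

As drawn, from left to right, this step is a syn elimination of a sulfilimine over five centres, the nitrogen taking the beta hydrogen, giving an alkene and a sulfenamide.

A chemist who reads this step has three plain questions. How high is the barrier? How much does that number differ from one level of theory to another? Where do the two sides of the reaction stand against each other?

The saddle point and the minima on both sides were optimised at B3LYP-D3(BJ)/def2-SVP in the gas phase, and every other level is a single point on those geometries. For the energies that come now, unless something else is named, an energy here is an electronic energy at B3LYP-D3(BJ)/def2-SVP in the gas phase and a barrier is counted from the reactant at its lowest located minimum.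

Start with the level that found the saddle point: the step has a barrier that comes to 21.2 kcal/mol above the reactant at its lowest located minimum, in electronic energy at B3LYP-D3(BJ)/def2-SVP in the gas phase. Next comes a barrier that comes to 20.6 kcal/mol above the reactant at its lowest located minimum, in electronic energy at B3LYP/def2-SVP//B3LYP-D3(BJ)/def2-SVP in the gas phase. A further single point gives a barrier that comes to 24.1 kcal/mol above the reactant at its lowest located minimum, in electronic energy at PBE0-D3(BJ)/def2-SVP//B3LYP-D3(BJ)/def2-SVP in the gas phase. Then there is a barrier that comes to 26.6 kcal/mol above the reactant at its lowest located minimum, in electronic energy at ωB97X-D/def2-SVP//B3LYP-D3(BJ)/def2-SVP in the gas phase. Moving on to the larger basis set, the calculation has a barrier that comes to 32.2 kcal/mol above the reactant at its lowest located minimum, in electronic energy at M06-2X/def2-TZVP//B3LYP-D3(BJ)/def2-SVP in the gas phase. The list closes with a barrier that comes to 33.2 kcal/mol above the reactant at its lowest located minimum, in electronic energy at ωB97M-V/def2-TZVP//B3LYP-D3(BJ)/def2-SVP in the gas phase.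

Now the balance between the sulfilimine on the left and the alkene and sulfenamide on the right, level by level in the same order. The list opens with a reaction energy that comes to 1.3 kcal/mol between the separate, relaxed molecules of the two sides, in electronic energy at B3LYP-D3(BJ)/def2-SVP in the gas phase. Next comes a reaction energy that comes to -7.7 kcal/mol between the separate, relaxed molecules of the two sides, in electronic energy at B3LYP/def2-SVP//B3LYP-D3(BJ)/def2-SVP in the gas phase. A further single point gives a reaction energy that comes to 5.8 kcal/mol between the separate, relaxed molecules of the two sides, in electronic energy at PBE0-D3(BJ)/def2-SVP//B3LYP-D3(BJ)/def2-SVP in the gas phase. Then there is a reaction energy that comes to 1.0 kcal/mol between the separate, relaxed molecules of the two sides, in electronic energy at ωB97X-D/def2-SVP//B3LYP-D3(BJ)/def2-SVP in the gas phase. The next entry is a reaction energy that comes to 4.4 kcal/mol between the separate, relaxed molecules of the two sides, in electronic energy at M06-2X/def2-TZVP//B3LYP-D3(BJ)/def2-SVP in the gas phase. The list closes with a reaction energy that comes to 5.6 kcal/mol between the separate, relaxed molecules of the two sides, in electronic energy at ωB97M-V/def2-TZVP//B3LYP-D3(BJ)/def2-SVP in the gas phase.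

That leaves the second question, taken for each barrier against the one from the geometry's own level, in the order used above. To begin, from B3LYP-D3(BJ)/def2-SVP to B3LYP/def2-SVP//B3LYP-D3(BJ)/def2-SVP the barrier, counted from the reactant at its lowest located minimum, moves by 0.6 kcal/mol: the two values count as about the same; both barriers are in electronic energy in the gas phase. Taking the next entry, from B3LYP-D3(BJ)/def2-SVP to PBE0-D3(BJ)/def2-SVP//B3LYP-D3(BJ)/def2-SVP the barrier, counted from the reactant at its lowest located minimum, rises by 2.9 kcal/mol; both barriers are in electronic energy in the gas phase. Then from B3LYP-D3(BJ)/def2-SVP to ωB97X-D/def2-SVP//B3LYP-D3(BJ)/def2-SVP the barrier, counted from the reactant at its lowest located minimum, rises by 5.4 kcal/mol; both barriers are in electronic energy in the gas phase. On to the next pair of numbers: from B3LYP-D3(BJ)/def2-SVP to M06-2X/def2-TZVP//B3LYP-D3(BJ)/def2-SVP the barrier, counted from the reactant at its lowest located minimum, rises by 11.0 kcal/mol; both barriers are in electronic energy in the gas phase. And for the closing entry, from B3LYP-D3(BJ)/def2-SVP to ωB97M-V/def2-TZVP//B3LYP-D3(BJ)/def2-SVP the barrier, counted from the reactant at its lowest located minimum, rises by 12.0 kcal/mol; both barriers are in electronic energy in the gas phase.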